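In `CC(C)(C)[C@@H:2]1[CH2:7][N:4](C)[C:5]1=O>>C[N:4]=[C:5]=O.CC(C)(C)[CH:2]=[CH2:7]` C2-C5 breaks and C7-N4 breaks. C2-C7 rises to a double bond, and N4-C5 rises to a double bond. As drawn, from left to right, this step is a [2+2] cycloreversion of a beta-lactam to an alkene and an isocyanate.

The reactant, `C[N:4]1[CH2:7][C@@H:2](C(C)(C)C)[C:5]1=O`, is a single molecule with one four-membered ring, which runs N4, C5, C2, C7 and back to N4. All four ring atoms are reacting atoms, and all four ring bonds change. N4 is the amide nitrogen: it is bonded to C5, to C7 and to a methyl group, and it bears no hydrogen. C5 is the carbonyl carbon, with a double bond to an oxygen outside the ring and single bonds to N4 and C2. C2 is the one stereocentre of the molecule; it bears a tert-butyl group and one hydrogen, and its ring neighbours are C5 and C7. C7 is a methylene carbon between C2 and N4, with two hydrogens and no other substituent. The tert-butyl group and the methyl group are bystanders: none of their own bonds changes, and no hydrogen changes its atom.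

C2-C5 and C7-N4 lie opposite each other in the ring and share no atom, so cutting both leaves two pairs of atoms, C2 with C7 and N4 with C5. One molecule becomes two. C2 and C7 make up the alkene `[CH2:7]=[CH:2]C(C)(C)C`, with the tert-butyl group on C2 and a terminal methylene at C7. N4 and C5 make up the isocyanate `C[N:4]=[C:5]=O`, in which C5 now bears two double bonds, one to N4 and one to its oxygen. The stereocentre at C2 is gone, and neither product has one. No atom in any of the three molecules bears a formal charge.

Counted from the reactant at its lowest located minimum; in this class one molecule passes through the saddle point; all at B3LYP-D3(BJ)/def2-SVP, geometries and harmonic frequencies too, as an ideal gas at 298.15 K and 1 atm. A Gibbs free energy of activation adds to the electronic barrier the changes in zero-point energy, thermal enthalpy and, times minus the temperature, entropy. 59.6 kcal/mol in electronic energy, 56.2 kcal/mol in free energy: a correction of -3.4 kcal/mol. One molecule keeps its translation and nearly all its rotation: the entropy term alone comes to -0.7 kcal/mol. 43 reactions counted for the class: a median correction of -3.8 kcal/mol, four in five between -4.8 kcal/mol and -2.3 kcal/mol; here it lies inside that range. Taking 3.8 kcal/mol off the electronic barrier of each of these reactions gave the one in free energy to within 1.5 kcal/mol in at least four cases in five: the margin to keep. What the median correction gives here, 55.8 kcal/mol, misses the computed 56.2 kcal/mol by 0.4 kcal/mol: inside the margin.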